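`C1CC1[C:4]#[N+:9][O-:6].CC/[CH:5]=[CH:1]/C=O>>CC[C@H:5]1[O:6][N:9]=[C:4](C2CC2)[C@@H:1]1C=O`

`C1CC1[C:4]#[N+:9][O-:6].O=C/[CH:1]=[CH:5]/C(F)(F)F>>O=C[C@H:1]1[C:4](C2CC2)=[N:9][O:6][C@@H:5]1C(F)(F)F`

One class holds both reactions shown: taken from left to right as drawn, either one is a 1,3-dipolar cycloaddition of a nitrile oxide to an alkene.

One change separates the two: the ethyl member has an ethyl group on C5 where the trifluoromethyl member has a trifluoromethyl group. Left-hand side of each: two separate molecules. One is the nitrile oxide, a chain C4, N9, O6 with a cyclopropyl ring on C4, a positive formal charge on N9 and a negative one on O6. The other is an open-chain alkene with the double bond C1-C5, an aldehyde group on C1 and the varied group on C5. Right-hand side of each: one molecule, holding a ring of five atoms that runs C1, C4, N9, O6, C5, with no formal charges. New on the right are C4-C1 and O6-C5, two bonds that form. Nothing is cut outright. C1-C5 drops to a single bond, and C4-N9, triple on the left, is a double bond on the right. The varied group sits directly on C5, an atom whose bonds change, on both sides: on the left on an alkene carbon, on the right on the ring carbon bonded to O6 and C1.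

Both reaction energies are defined alike: the difference between the separate, relaxed molecules of the two sides, with the left-hand side subtracted; the same structures, those optimised at B3LYP-D3(BJ)/def2-SVP, are used at both levels; a difference of 1.0 kcal/mol or less is too close to call; above that, the lower reaction energy is the more negative or less positive one; only the level changes; the reaction energies stay electronic and in the gas phase.

At B3LYP/def2-SVP the reaction energy of the ethyl member is -31.9 kcal/mol and that of the trifluoromethyl member -34.2 kcal/mol; the trifluoromethyl member's reaction energy is the lower of the two, by 2.3 kcal/mol.

At B3LYP-D3(BJ)/def2-SVP the ethyl member shows a reaction energy of -38.9 kcal/mol, the trifluoromethyl member one of -41.9 kcal/mol: a difference of 3.0 kcal/mol, and the trifluoromethyl member lies lower.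

On paper, the trifluoromethyl member's reaction forwards and the ethyl member's backwards add up to an exchange, whose energy is the trifluoromethyl member's reaction energy less the ethyl member's.

Between B3LYP/def2-SVP and B3LYP-D3(BJ)/def2-SVP the shifts in reaction energy are -7.0 kcal/mol for the ethyl member, -7.7 kcal/mol for the trifluoromethyl member; the difference reads -2.3 kcal/mol at B3LYP/def2-SVP and -3.0 kcal/mol at B3LYP-D3(BJ)/def2-SVP and so changes by 0.7 kcal/mol.

The count for this class covers 935 pairs built from 1,017 reactions: by size, reaction energies shift by 7.4 kcal/mol in the median and differences change by 0.6 kcal/mol; eight in ten differences change by no more than 1.2 kcal/mol; ranking is possible at B3LYP/def2-SVP for 645 pairs: at B3LYP-D3(BJ)/def2-SVP the ranking comes out the same in 575, opposite in 8, too close to call in 62; the pairs counted for the class include this pair.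

For one more pair from the class, take the difference at B3LYP-D3(BJ)/def2-SVP to be its value at B3LYP/def2-SVP: within 1.2 kcal/mol of that value eight times out of ten; the lower member stays the lower in 575 of 645 pairs that can be ranked; a difference changes by 0.6 kcal/mol in the median, a reaction energy on its own shifts by 7.4 kcal/mol: at least twice as much; the counts compare one setting with the other and give no verdict on either level.

This pair's own difference changes by 0.7 kcal/mol between the two settings, within the rule's 1.2 kcal/mol; the trifluoromethyl member stays the lower member, at B3LYP/def2-SVP and at B3LYP-D3(BJ)/def2-SVP.

How often such an estimate holds was counted on some computed cases of the class; for further cases it may hold less often.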